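Which bonds have to be made and broken in `C[c:9]1[n:6][n:5][n:3](-c2cccc(C3CCC3)c2)[n:4]1>>C[C:9]#[N+:4][N-:3]c1cccc(C2CCC2)c1.[N:6]#[N:5]`, and how high is the barrier of that step?

Two bonds have to be broken, C9-N6 and N3-N5, and two bonds already present, C9-N4 and N5-N6, have to gain order. As drawn, from left to right, this step is a loss of dinitrogen from a 2,5-disubstituted tetrazole to a nitrile imine.

Take the left side slowly. The reactant is a five-membered ring of one carbon and four nitrogens, and going round it the atoms run C9, N6, N5, N3, N4 and back to C9. C9 carries a methyl group. N3 carries an aryl group, a benzene ring with a cyclobutyl group meta to the ring carbon joined to N3. N4, N5 and N6 carry no substituent at all, each being bound to its two ring neighbours alone. N5 and N6 are neighbours in the ring, and each is tied to the remaining ring atoms by one bond: N6 to C9 and N5 to N3. Cutting C9-N6 and N3-N5 therefore opens the ring in two places and divides it into two fragments, a two-atom fragment and the chain of C9, N4 and N3. The methyl group, the benzene ring and the cyclobutane ring are drawn alike on both sides.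

On the right the five-membered ring is gone. C9-N4 is now a triple bond, N4 bears a formal positive charge, and N3, still holding the aryl group, bears a formal negative charge. N5-N6 is a triple bond in a free molecule of dinitrogen.

Both barriers are electronic energies in the gas phase, counted from the minimum at the reactant end of the path, on geometries from B3LYP-D3(BJ)/def2-SVP. 39.7 kcal/mol at B3LYP-D3(BJ)/def2-SVP, 47.3 kcal/mol at ωB97M-V/def2-TZVP: this step's barrier moves by +7.6 kcal/mol between the two. For that change the class's median is +7.5 kcal/mol over 40 steps computed alike; eight of ten lie between +7.2 kcal/mol and +7.8 kcal/mol; this step lies inside that span. For a next step of this class computed alike: add the class's median to the barrier at B3LYP-D3(BJ)/def2-SVP and allow for 0.3 kcal/mol: so near the sum came to the barrier at ωB97M-V/def2-TZVP in eight of ten or more of these steps. This step's own sum, 47.2 kcal/mol, misses its barrier at ωB97M-V/def2-TZVP by 0.1 kcal/mol: within the allowance.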